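Question: how high is the barrier for the substitution `CC(C)(C)[O-:8].C#C[CH2:5][Br:6]>>C#C[CH2:5][O:8]C(C)(C)C.[Br-:6]`, and which number is meant by that word?

Start with the structures as drawn. O8 in `CC(C)(C)[O-:8]` carries the formal negative charge and is bonded to a carbon that bears three methyl groups. C5 in `C#C[CH2:5][Br:6]` is a methylene carbon with two hydrogens, the ethynyl group and Br6. In the same step O8-C5 forms and C5-Br6 breaks, which gives the ether `C#CCOC(C)(C)C` and free bromide.

The forecaster reasoned that a primary carbon would be open to attack from the side opposite Br6. It reasoned that the neighbouring triple bond should spread the charge building at C5 and so ease the passage. Bromide was thought to leave readily. Against this, the forecaster argued that the three methyl groups would get in the way of the approach, and that the polar medium should stabilise the alkoxide charge and so add to the climb. For the reaction energy the forecaster expected a release of energy, because the new carbon-oxygen bond should be stronger than the carbon-bromine bond given up and the charge should end on a large anion that the medium would stabilise.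

An energy needs its convention stated: barriers are counted from the separated molecules; the geometries were optimised in that medium too; unless something else is named they are given in electronic energy, in a conductor-like polarizable continuum model of acetonitrile, at ωB97M-V/def2-TZVP//B3LYP-D3(BJ)/ma-def2-SVP (with p functions on hydrogen). For the saddle point the calculation finds a barrier in electronic energy above the separated molecules at ωB97M-V/def2-TZVP//B3LYP-D3(BJ)/ma-def2-SVP (with p functions on hydrogen) in a conductor-like polarizable continuum model of acetonitrile that comes to 3.4 kcal/mol. The blind forecast of 12.0 kcal/mol for the barrier in electronic energy above the separated molecules at ωB97M-V/def2-TZVP//B3LYP-D3(BJ)/ma-def2-SVP (with p functions on hydrogen) in a conductor-like polarizable continuum model of acetonitrile was 8.6 kcal/mol too high. On the energy between the two sides, the blind forecast of -26.0 kcal/mol for the reaction energy in electronic energy between the separate, relaxed molecules of the two sides at ωB97M-V/def2-TZVP//B3LYP-D3(BJ)/ma-def2-SVP (with p functions on hydrogen) in a conductor-like polarizable continuum model of acetonitrile was 29.0 kcal/mol too high.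

Now the other kinds of energy for this one saddle point. Zero-point energy is the vibrational energy that a molecule keeps even in its lowest vibrational state. Going from electronic energy to electronic energy with zero-point energy at B3LYP-D3(BJ)/ma-def2-SVP (with p functions on hydrogen) in a conductor-like polarizable continuum model of acetonitrile moves the barrier, counted from the separated molecules, by 0.2 kcal/mol, which counts as about the same. Next comes the enthalpy: going from electronic energy to enthalpy at B3LYP-D3(BJ)/ma-def2-SVP (with p functions on hydrogen) in a conductor-like polarizable continuum model of acetonitrile moves the barrier, counted from the separated molecules, by 0.5 kcal/mol, which counts as about the same. With the free energy the number changes: going from electronic energy to free energy (harmonic, 1 atm) at B3LYP-D3(BJ)/ma-def2-SVP (with p functions on hydrogen) in a conductor-like polarizable continuum model of acetonitrile raises the barrier, counted from the separated molecules, by 10.2 kcal/mol. Treating the low modes after Grimme, the computed result is a barrier in free energy (low modes after Grimme, 1 atm) above the separated molecules at ωB97M-V/def2-TZVP//B3LYP-D3(BJ)/ma-def2-SVP (with p functions on hydrogen) in a conductor-like polarizable continuum model of acetonitrile that comes to 14.8 kcal/mol. Changing the standard state as well leaves a barrier in free energy (low modes after Grimme, 1 M) above the separated molecules at ωB97M-V/def2-TZVP//B3LYP-D3(BJ)/ma-def2-SVP (with p functions on hydrogen) in a conductor-like polarizable continuum model of acetonitrile that comes to 12.9 kcal/mol.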